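Study note, with the groups at the reacting atoms read straight off the drawing: `CCC[C:9]#[N+:2][S-:1].c1coc([CH:6]=[CH2:8])n1>>CCC[C:9]1=[N:2][S:1][C@H:6](c2ncco2)[CH2:8]1`. The step drawn here, read from left to right, is a 1,3-dipolar cycloaddition of a nitrile sulfide to an alkene.

Take the left partner, `CCC[C:9]#[N+:2][S-:1]`. Its reacting unit is the chain C9, N2, S1. C9 carries a straight propyl group and is triple-bonded to N2. N2 bears the formal positive charge. S1, at the end of the chain, bears the formal negative charge and has no substituent.

The other partner, `[CH2:8]=[CH:6]c1ncco1`, is a vinyl group on an oxazole. C6 is the inner vinyl carbon: it holds one hydrogen and is attached to the oxazole at the ring carbon between the ring oxygen and the ring nitrogen. C8 is the outer end of the vinyl group, a methylene carbon with two hydrogens and no substituent. The oxazole carries no other group.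

Now the changes. Two bonds form: C9-C8 joins the carbon end of the chain to the methylene end of the alkene, and S1-C6 joins the sulfur end to the carbon bearing the oxazole. C8-C6 drops to a single bond. C9-N2 is drawn triple on the left and double on the right.

The product, `CCC[C:9]1=[N:2][S:1][C@H:6](c2ncco2)[CH2:8]1`, holds a new five-membered ring. In it, C9 bears the propyl group and now C8 as well, S1 links N2 to C6, and the formal charges are gone. C6 bears the oxazole and is a stereocentre as drawn.

On geometries from B3LYP-D3(BJ)/def2-SVP throughout: electronic energies in the gas phase, with barriers from the complex of the two partners. The two molecules first bind to a complex that lies 8.6 kcal/mol below them at B3LYP-D3(BJ)/def2-SVP; the saddle point lies above that complex and 0.2 kcal/mol below the separated molecules: hence the barriers here count from the complex. The depth of the complex is no sharp number here: in a double-zeta basis close partners borrow each other's basis functions, and that lowers both the complex and the transition state by a few kcal/mol against the separated molecules. This step's barrier is 8.4 kcal/mol at B3LYP-D3(BJ)/def2-SVP and 12.2 kcal/mol at ωB97M-V/def2-TZVP: it moves by +3.8 kcal/mol. The class's own record, 667 steps computed alike: a median move of +2.8 kcal/mol, eight of ten from +1.7 kcal/mol to +4.0 kcal/mol: this step lies inside that span. A next step of this class computed alike: its barrier at B3LYP-D3(BJ)/def2-SVP plus the class's median, give or take 1.2 kcal/mol, is what to expect at ωB97M-V/def2-TZVP: it held in eight of ten or more of these steps. On this step itself 8.4 kcal/mol with the median added gives 11.2 kcal/mol, 1.0 kcal/mol from the 12.2 kcal/mol at ωB97M-V/def2-TZVP: within that allowance; taken as it is, the barrier at B3LYP-D3(BJ)/def2-SVP misses that at ωB97M-V/def2-TZVP by 3.8 kcal/mol; this step is itself among the 667 steps counted.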